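The bonds to be broken and made are read from the labelled reaction `CCCc1ccc(-[c:8]2[n:5][n:9][n:1](C)[n:7]2)cc1>>CCCc1ccc([C:8]#[N+:7][N-:1]C)cc1.[N:5]#[N:9]`. The step drawn here, read from left to right, is a loss of dinitrogen from a 2,5-disubstituted tetrazole to a nitrile imine. Two bonds have to break, C8-N5 and N1-N9, and both lie in the same ring. No bond has to be made between atoms that start apart: C8-N7 and N9-N5 are already present on the left of the arrow, and each is drawn as a triple bond on the right. The reactant is a tetrazole, a five-membered ring of one carbon and four nitrogens, running C8, N5, N9, N1, N7 and back to C8. C8 is the one ring carbon; beyond its ring neighbours N5 and N7 it bears a phenyl ring, and that phenyl ring carries a propyl chain at the position para to C8. N1 bears a methyl group beyond its ring neighbours N9 and N7. N5, N9 and N7 carry no substituent. The propyl chain, the phenyl ring and the methyl group stand unchanged on the right of the arrow. Breaking C8-N5 and N1-N9 opens the ring into two pieces: N5 and N9 leave as a unit, and C8, N7 and N1 remain as an open chain. N9-N5 is now the triple bond of dinitrogen, a molecule with no other atom attached. In the open chain, C8 bears the phenyl ring and its triple bond to N7; N7 carries a formal positive charge, and N1, with its methyl group, a formal negative charge. Electronic energies in the gas phase, barriers from the minimum at the reactant end of the path; both levels on geometries from B3LYP-D3(BJ)/def2-SVP. The barrier of this step: 44.0 kcal/mol at B3LYP-D3(BJ)/def2-SVP; 40.2 kcal/mol at B3LYP-D3(BJ)/def2-TZVP; the move, -3.8 kcal/mol. For that change the class's median is -3.4 kcal/mol over 55 steps computed alike; eight of ten lie between -3.7 kcal/mol and -3.3 kcal/mol; this step lies under the lower end of that span. For a next step of this class computed alike: add the class's median to the barrier at B3LYP-D3(BJ)/def2-SVP and allow for 0.3 kcal/mol: in eight of ten or more of these steps the sum lay that near the barrier at B3LYP-D3(BJ)/def2-TZVP. For this step the sum is 40.6 kcal/mol and the barrier at B3LYP-D3(BJ)/def2-TZVP 40.2 kcal/mol: 0.4 kcal/mol apart, outside the allowance; without the median added the miss is 3.8 kcal/mol; this step is one of the 55 steps counted.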